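Let's put the step on the board: `C1C[C:1]([CH:7]=[CH2:4])=[CH:5]C1.c1coc([CH:8]=[S:6])n1>>c1coc([C@@H:8]2[C@@H:5]3CCC[C:1]3=[CH:7][CH2:4][S:6]2)n1`. We begin with the bonds. Two new bonds have to be made, C5-C8 and C4-S6. C8-S6 drops to a single bond. C5-C1 drops to a single bond. C7-C4 drops to a single bond, while C1-C7 rises to a double bond. The new six-membered ring runs through S6, C8, C5, C1, C7 and C4, and it shares C5-C1 with the five-membered ring of the starting diene. C8 keeps its own five-membered ring with oxygen and nitrogen. As drawn, from left to right, this step is a hetero-Diels-Alder reaction of a diene with a thiocarbonyl compound. The transition state in the calculation is endo, with its reacting atoms in a ring of six.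

How high is the barrier of this step? Which kind of energy do we quote, and from which zero do we count? How far apart do those choices put the numbers?

We need a convention before any figure: what follows is electronic energy at ωB97M-V/def2-TZVP on geometries from B3LYP-D3(BJ)/def2-SVP in the gas phase, with each barrier counted from the separated molecules, wherever nothing else is named. On that footing the calculation gives a barrier that comes to 4.3 kcal/mol in electronic energy above the separated molecules at ωB97M-V/def2-TZVP//B3LYP-D3(BJ)/def2-SVP in the gas phase.

Now we walk through the kinds of energy, starting from this bare electronic number. Zero-point energy is the vibrational energy that a molecule keeps even in its lowest vibrational state. With it included, the step shows a barrier that comes to 5.6 kcal/mol in electronic energy with zero-point energy above the separated molecules at ωB97M-V/def2-TZVP//B3LYP-D3(BJ)/def2-SVP in the gas phase. Enthalpy is the next entry on the board, and here we write a barrier that comes to 5.1 kcal/mol in enthalpy above the separated molecules at ωB97M-V/def2-TZVP//B3LYP-D3(BJ)/def2-SVP in the gas phase. Then comes free energy. The step now shows a barrier that comes to 18.8 kcal/mol in free energy (harmonic, 1 atm) above the separated molecules at ωB97M-V/def2-TZVP//B3LYP-D3(BJ)/def2-SVP in the gas phase. What about the low modes? We write up a barrier that comes to 19.7 kcal/mol in free energy (low modes after Grimme, 1 atm) above the separated molecules at ωB97M-V/def2-TZVP//B3LYP-D3(BJ)/def2-SVP in the gas phase. And the standard state? Two more entries go on the board. The harmonic one is a barrier that comes to 16.9 kcal/mol in free energy (harmonic, 1 M) above the separated molecules at ωB97M-V/def2-TZVP//B3LYP-D3(BJ)/def2-SVP in the gas phase. The one with Grimme's treatment is a barrier that comes to 17.8 kcal/mol in free energy (low modes after Grimme, 1 M) above the separated molecules at ωB97M-V/def2-TZVP//B3LYP-D3(BJ)/def2-SVP in the gas phase.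

Every count so far begins at the separated molecules. Where else can we begin? The two partners also have a complex at the reactant end of the path, a minimum of its own. Measured from that complex, the step shows a barrier that comes to 7.4 kcal/mol in electronic energy above the complex of the two partners at ωB97M-V/def2-TZVP//B3LYP-D3(BJ)/def2-SVP in the gas phase. The free-energy entry from the same minimum is a barrier that comes to 9.8 kcal/mol in free energy (harmonic, 1 atm) above the complex of the two partners at ωB97M-V/def2-TZVP//B3LYP-D3(BJ)/def2-SVP in the gas phase. How far apart do the two zeros lie? In the calculation, counted from the complex of the two partners the barrier in electronic energy at B3LYP-D3(BJ)/def2-SVP in the gas phase is 6.9 kcal/mol higher than counted from the separated molecules. The depth of the complex is no sharp number here: in a double-zeta basis close partners borrow each other's basis functions, and that lowers both the complex and the transition state by a few kcal/mol against the separated molecules.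

Where does the step lead? Its drawn product is `C1=C2CCC[C@H]2[C@@H](c2ncco2)SC1`. The step has a -39.3 kcal/mol reaction energy in electronic energy between the minima at the two ends of the path at ωB97M-V/def2-TZVP//B3LYP-D3(BJ)/def2-SVP in the gas phase. The path has a -31.4 kcal/mol reaction energy in electronic energy between the minima at the two ends of the path at B3LYP-D3(BJ)/def2-SVP in the gas phase.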